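`[cH:2]1[cH:10][n:7][n:3][cH:6][n:5]1.C[C:9](C=O)=[CH2:8]>>C[C@@:9]1(C=O)[C@H:10]2[CH:2]=[N:5][C@H:6]([N:3]=[N:7]2)[CH2:8]1`

`[cH:2]1[cH:10][n:7][n:3][cH:6][n:5]1.C[C:9](CO)=[CH2:8]>>C[C@@:9]1(CO)[C@H:10]2[CH:2]=[N:5][C@H:6]([N:3]=[N:7]2)[CH2:8]1`

Each of the two reactions drawn here, read from left to right, is a Diels-Alder reaction of an azine with an alkene or allene.

The two structures differ in one place: C9 carries a formyl group in the formyl member and a hydroxymethyl group in the hydroxymethyl member. The azine is the same in both, a six-membered ring of three carbons, C2, C6 and C10, and three nitrogens, N3, N5 and N7, with N3 and N7 bonded to each other. The alkene has the double bond C9-C8; C8 is a methylene end, and C9 bears a methyl group beside the group that varies. In each reaction two bonds form, C10-C9 and C6-C8, and they join the alkene to ring atoms that stand opposite each other. C9-C8 drops to a single bond. In the ring, C10-N7, N3-C6, C2-C10 and C6-N5 drop to single bonds, while N7-N3 and C2-N5 each rise to a double bond. No atom leaves, and the drawing shows no link between two atoms lost. The varied group stands on C9 itself, an atom that gains a bond. Each product is a bicycle: C10 and C6 are its bridgeheads, linked by three two-atom bridges, C2-N5, N7-N3 and C9-C8.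

Gaps of 1.0 kcal/mol or less are left uncalled; the numbers compared are electronic energies at B3LYP-D3(BJ)/def2-SVP; either member's barrier starts from the separated molecules; no structure is optimised anew in the solvent model: the geometries are the gas-phase ones.

The formyl member comes to a barrier of 16.5 kcal/mol in the gas phase, the hydroxymethyl member to one of 13.4 kcal/mol; the hydroxymethyl member's is the lower by 3.1 kcal/mol.

In a conductor-like polarizable continuum model of toluene one finds a barrier of 16.8 kcal/mol for the formyl member and of 14.8 kcal/mol for the hydroxymethyl member; between the two lies a gap of 2.0 kcal/mol, the hydroxymethyl member being the lower.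

Going from the gas phase to the conductor-like model of toluene, the barrier of the formyl member moves by +0.3 kcal/mol, that of the hydroxymethyl member by +1.4 kcal/mol; the gap, the hydroxymethyl member's barrier less the formyl member's, goes from -3.1 kcal/mol to -2.0 kcal/mol: a move of 1.1 kcal/mol.

Among 319 counted pairs that 277 reactions of the class form, by size, the median move is 0.5 kcal/mol for a barrier and 0.3 kcal/mol for a gap, and eight gaps of ten move by 0.8 kcal/mol or less; of the 193 pairs whose gap is called in the gas phase, the order in the conductor-like model of toluene is the same in 166, the reverse in none and too close to call in 27; the class's count takes in this pair too.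

For a further pair of this class, the gap in the conductor-like model of toluene is usually found within 0.8 kcal/mol of the gap in the gas phase; a single barrier moves further, though by less than twice as much: 0.5 kcal/mol in the median against 0.3 kcal/mol; these numbers leave aside how near the continuum model comes to the truth.

Here the gap moves by 1.1 kcal/mol, which is beyond the allowance of 0.8 kcal/mol; the pair's order holds: the hydroxymethyl member has the lower barrier in the gas phase and in the conductor-like model of toluene.

How often such an estimate holds was counted on some computed cases of the class; for further cases it may hold less often.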